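Bonds to make and break in `[H]/N=[C:5](C)\[CH:9]=[C:2](\N)[OH:1]>>[H]/N=[C:5](/C)[OH:1].N[C:2]#[CH:9]`: C5-O1 forms, C5-C9 breaks, C2-O1 breaks, and C2-C9 rises to a triple bond. A carbon-oxygen bond forms, a carbon-carbon bond breaks, a carbon-oxygen bond breaks and a carbon-carbon double bond becomes a triple bond: this step and the other members of its class, steps that start from one molecule, taken from a public data set and computed anew, share this pattern of bonds. For the class it counts which bonds change and which of them share an atom, nothing else in the molecule; no member has more than 10 non-hydrogen atoms.

The reactant is one open chain with no ring in it. C5 is an imine carbon: it has a double bond to a nitrogen bearing one hydrogen, it bears a methyl group, and it has a single bond to C9. C9 bears one hydrogen and has a double bond to C2. C2 bears an amino group and the hydroxyl oxygen O1, and O1 bears one hydrogen. C5 and C2 are both bonded to C9, and O1 is bonded to C2 alone among the carbons. At the saddle point the reacting atoms O1, C2, C9 and C5 form a ring of four atoms. The step splits the one molecule into two. One product has the new C5-O1 bond: C5 now bears the imine nitrogen, the methyl group and O1 with its hydrogen. The other product has the new triple bond C2-C9: C2 bears the amino group and C9 bears its one hydrogen.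

Measured from the minimum at the reactant end of the path, the two barriers share one level, B3LYP-D3(BJ)/def2-SVP, which also gave geometries and harmonic frequencies; the gas counts as ideal, 1 atm, 298.15 K; in this class one molecule passes through the saddle point. From electronic to Gibbs free energy a barrier adds three changes: zero-point energy, thermal enthalpy, and entropy times minus the temperature. This step's barrier: 94.0 kcal/mol in electronic energy, 90.6 kcal/mol in free energy; the correction is -3.4 kcal/mol. Counted over 78 of the class's steps, the correction has a median of -3.0 kcal/mol; the middle four fifths reach from -4.5 kcal/mol to -2.0 kcal/mol; the step told here lies inside that range. To estimate a further step of this class, take 3.0 kcal/mol off its electronic barrier and expect to be within 1.5 kcal/mol, as for at least four in five counted steps. Applied here the rule yields 91.0 kcal/mol, the calculation 90.6 kcal/mol; that leaves 0.4 kcal/mol, which is inside the margin.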